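`COC(OC)[C@H](C)[c:3]1[n:6][s:9][c:5](=O)[o:8]1`

A: Start with what is drawn. The ring carbon C3 carries a branched side chain: a carbon bearing one methyl group and an acetal carbon with two methoxy groups. The other ring carbon, C5, carries an exocyclic carbonyl oxygen. The ring of the reactant has five atoms. Going round it, C3 is bonded to N6, N6 to S9, S9 to C5, C5 to O8, and O8 back to C3.

B: And the whole step as drawn?

A: It is `COC(OC)[C@H](C)[c:3]1[n:6][s:9][c:5](=O)[o:8]1>>COC(OC)[C@H](C)[C:3]#[N+:6][S-:9].O=[C:5]=[O:8]`.

B: So what must change?

A: C3-O8 breaks and S9-C5 breaks. On the right, C3 and N6 are drawn with a triple bond between them, N6 has a formal positive charge and S9 a formal negative one. C5 and O8 end up in the small linear molecule, drawn with two double bonds, and C3 still carries the side chain.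

As drawn, from left to right, this step is a loss of carbon dioxide from a 1,3,4-oxathiazol-2-one to a nitrile sulfide.

B: What would one expect from the structures alone, before any energy is on the table?

A: The forecaster expected a single transition state, with both ring bonds lengthening in the same motion. It also expected the two bonds to move by different amounts. C3-O8 should lead, because its cleavage would let C3 and N6 contract toward the triple bond.

B: And the other bond?

A: The forecaster reasoned that S9-C5 would be the bond to form first in the reverse addition. It pictured sulfur as the nucleophilic end of the dipole and the carbon of carbon dioxide as the electrophilic partner. The forecaster concluded that S9-C5 would still be partly bonded at the transition state and would snap last.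

B: Where would the top of the climb lie, and what would set its height?

A: The transition state should lie around the middle of the path, after both bonds have stretched. The forecaster argued that the energy demand would lie in breaking two bonds of the ring.

B: Then let us walk the path. What do we need to agree on?

A: What follows is electronic energy at B3LYP-D3(BJ)/def2-SVP in the gas phase wherever nothing else is named, with each barrier counted from the minimum at the reactant end of the path. Also, by bond order is meant the Wiberg bond order in the IAO basis. The two bonds to watch are C3-O8 and S9-C5.

B: Where does the transition state lie?

A: The transition state lies at 47% of the stretch of the path in which the bonds change.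

B: And how do the two breaking bonds stand at that point?

A: 47% into the stretch of the path in which the bonds change, the electronic energy at B3LYP-D3(BJ)/def2-SVP in the gas phase stands at 31.0 kcal/mol above the minimum at the reactant end of the path; C3-O8 is 2.06 Å long (bond order 0.25), S9-C5 is 2.17 Å long (0.55).

B: How high is that summit, counted properly?

A: For its height, the calculation gives a barrier of 31.0 kcal/mol in electronic energy above the minimum at the reactant end of the path at B3LYP-D3(BJ)/def2-SVP in the gas phase. Beside it stands a barrier of 37.4 kcal/mol in electronic energy above the minimum at the reactant end of the path at ωB97M-V/def2-TZVP//B3LYP-D3(BJ)/def2-SVP in the gas phase.

B: And the figure from the structures alone?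

A: The blind forecast of 33.0 kcal/mol for the barrier in electronic energy above the minimum at the reactant end of the path at B3LYP-D3(BJ)/def2-SVP in the gas phase was 2.0 kcal/mol too high, which counts as a hit.

B: Where does that put the saddle point, judged by the bonds?

A: On its position, the blind forecast that the transition state would be central does not hold: judged by how far the bond changes have come, the transition state is late.

B: Do the two bonds change together, or one after the other?

A: C3-O8 is half changed at 30% of the stretch of the path in which the bonds change. Next to that, S9-C5 is half changed at 49% of that stretch. Regarding the sequence, the blind forecast that C3-O8 would change before S9-C5 along the path holds: along the path S9-C5 lags behind C3-O8. The forecast that the path would run in one stage holds: along the path the bonds change in one stage.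

B: Now go on past the summit. What do the same two bonds look like toward the close of the stretch in which they change?

A: 97% into the stretch of the path in which the bonds change, the electronic energy at B3LYP-D3(BJ)/def2-SVP in the gas phase stands at 17.4 kcal/mol above the minimum at the reactant end of the path; C3-O8 is 2.52 Å long (bond order 0.02), S9-C5 is 2.69 Å long (0.12). The point at 97% of that stretch is not the path's end: its energy stands 9.0 kcal/mol above the minimum at the product end of the path. The step has a reaction energy in electronic energy between the minima at the two ends of the path at B3LYP-D3(BJ)/def2-SVP in the gas phase that comes to 8.4 kcal/mol.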